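`CC(C)[C:1](=[O:9])[C@:3](C)([CH3:6])[O-:7]`

In the reactant, C1 is a carbonyl carbon that carries an isopropyl group and a double bond to O9, and its neighbour C3 carries two methyl groups, one of them C6, and the negatively charged oxygen O7. The step as drawn is `CC(C)[C:1](=[O:9])[C@:3](C)([CH3:6])[O-:7]>>CC(C)[C@@:1]([O-:9])([C:3](C)=[O:7])[CH3:6]`. As drawn, from left to right, this step is an alpha-ketol rearrangement of an alkoxide, a carbon group passing from the carbinol carbon to the carbonyl carbon. The drawing shows that C3-C6 breaks and C6-C1 forms. O7-C3 rises to a double bond and C1-O9 drops to a single bond, and the formal negative charge passes from O7 to O9. In the product, C1 bears O9, the isopropyl group, C6 and the neighbouring carbonyl carbon C3, which keeps one methyl group.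

The forecaster pictured C6 bridging C1 and C3 in one concerted transition state. It reasoned that the lone pairs of O7 would push into C3-C6 and that the electrons of the carbonyl pi bond would flow onto O9. The forecaster judged a methyl group to be a poor migrating group next to hydrogen or aryl. It argued that the anionic oxygen should lower the barrier considerably against that of a neutral alpha-hydroxy ketone. The isopropyl group on C1 was expected to raise the barrier slightly in the bridged transition state. The forecaster reasoned that the surrounding medium would stabilise the localised alkoxide of the reactant somewhat more than the delocalised charge of the transition state. That effect should also push the barrier up slightly.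

For the two ends, one would expect a close match, with a tertiary alkoxide beside a ketone on each side. The forecaster assumed that the isopropyl ketone of the reactant would be slightly more stable than the methyl ketone of the product. It reasoned that the more branched alkoxide carbon of the product would win back a small amount. The forecaster concluded that the product should lie slightly above the reactant.

How high does the saddle point stand? Energies are given in electronic energy at ωB97M-V/def2-TZVP//B3LYP-D3(BJ)/ma-def2-SVP (with p functions on hydrogen) in a conductor-like polarizable continuum model of water, unless something else is named, and a barrier is counted from the reactant at its lowest located minimum; the geometries were optimised in that medium too. The step faces a barrier of 23.8 kcal/mol in electronic energy above the reactant at its lowest located minimum at ωB97M-V/def2-TZVP//B3LYP-D3(BJ)/ma-def2-SVP (with p functions on hydrogen) in a conductor-like polarizable continuum model of water. The blind forecast of 22.0 kcal/mol for the barrier in electronic energy above the reactant at its lowest located minimum at ωB97M-V/def2-TZVP//B3LYP-D3(BJ)/ma-def2-SVP (with p functions on hydrogen) in a conductor-like polarizable continuum model of water came out 1.8 kcal/mol too low, which counts as a hit.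

Other functionals and basis sets can be applied to the same structures. Keeping the structures of the saddle point and of the minima on both sides as B3LYP-D3(BJ)/ma-def2-SVP (with p functions on hydrogen) gave them, the barrier in electronic energy above the reactant at its lowest located minimum in a conductor-like polarizable continuum model of water is 22.1 kcal/mol at B3LYP-D3(BJ)/ma-def2-SVP (with p functions on hydrogen), 20.4 kcal/mol at B3LYP-D3(BJ)/def2-TZVP, 23.0 kcal/mol at M06-2X/def2-TZVP and 23.8 kcal/mol at ωB97M-V/def2-TZVP.

The surrounding medium comes next. Starting with the geometry's own medium, going from the gas phase to a conductor-like polarizable continuum model of water at B3LYP-D3(BJ)/ma-def2-SVP (with p functions on hydrogen), both on the geometries optimised in a conductor-like polarizable continuum model of water, in electronic energy, raises the barrier, counted from the reactant at its lowest located minimum, by 6.4 kcal/mol. On the same footing, going from the gas phase to a conductor-like polarizable continuum model of dichloromethane at B3LYP-D3(BJ)/ma-def2-SVP (with p functions on hydrogen), both on the geometries optimised in a conductor-like polarizable continuum model of water, in electronic energy, raises the barrier, counted from the reactant at its lowest located minimum, by 5.5 kcal/mol. Likewise, going from the gas phase to a conductor-like polarizable continuum model of acetonitrile at B3LYP-D3(BJ)/ma-def2-SVP (with p functions on hydrogen), both on the geometries optimised in a conductor-like polarizable continuum model of water, in electronic energy, raises the barrier, counted from the reactant at its lowest located minimum, by 6.3 kcal/mol.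

The step leads on to the product. It has a reaction energy of 2.4 kcal/mol in electronic energy between the minima at the two ends of the path at B3LYP-D3(BJ)/ma-def2-SVP (with p functions on hydrogen) in a conductor-like polarizable continuum model of water. It also has a reaction energy of 0.9 kcal/mol in electronic energy between the minima at the two ends of the path at ωB97M-V/def2-TZVP//B3LYP-D3(BJ)/ma-def2-SVP (with p functions on hydrogen) in a conductor-like polarizable continuum model of water. Its two sides show a reaction energy of 0.9 kcal/mol in electronic energy between the separate, relaxed molecules of the two sides at ωB97M-V/def2-TZVP//B3LYP-D3(BJ)/ma-def2-SVP (with p functions on hydrogen) in a conductor-like polarizable continuum model of water. The blind forecast of 2.0 kcal/mol for the reaction energy in electronic energy between the separate, relaxed molecules of the two sides at ωB97M-V/def2-TZVP//B3LYP-D3(BJ)/ma-def2-SVP (with p functions on hydrogen) in a conductor-like polarizable continuum model of water came out 1.1 kcal/mol too high, which counts as a hit.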